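Take the frontier orbitals of the two molecules in `O=[C:3]=[C:8](F)F.CC[C:9]#[C:6]C(F)(F)F>>CC[C:9]1=[C:6](C(F)(F)F)[C:8](F)(F)[C:3]1=O`, and name them: partner A is `O=[C:3]=[C:8](F)F`, which bears C3 and C8, and partner B is `CC[C:9]#[C:6]C(F)(F)F`, which bears C6 and C9. Partner A brings the HOMO of partner A at -6.6 eV at B3LYP-D3(BJ)/def2-SVP and the LUMO of partner A at -2.8 eV at B3LYP-D3(BJ)/def2-SVP. Partner B brings the HOMO of partner B at -8.1 eV at B3LYP-D3(BJ)/def2-SVP and the LUMO of partner B at 0.0 eV at B3LYP-D3(BJ)/def2-SVP. Which pairing of a filled with an empty orbital has to be looked at closely? The gap from the HOMO of partner A to the LUMO of partner B at B3LYP-D3(BJ)/def2-SVP, 6.6 eV, is larger than the gap from the HOMO of partner B to the LUMO of partner A at B3LYP-D3(BJ)/def2-SVP, 5.4 eV. Whether electrons really travel that way remains open until the saddle point is in view.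

The step drawn here, read from left to right, is a [2+2] cycloaddition of a ketene with an alkyne to a cyclobutenone. What do the drawn structures demand? Two bonds form, C8-C6 and C3-C9. C8-C3 drops to a single bond, and C9-C6 is drawn triple on the left and double on the right. The product carries a four-membered ring. C8 bears two fluorines, C3 bears the oxygen, C6 bears the trifluoromethyl group and C9 bears the ethyl group. Do the two new bonds advance evenly, and does one pass through a separate intermediate stage?

By bond order is meant the Wiberg bond order in the IAO basis, by charge the IAO charge, at B3LYP-D3(BJ)/def2-SVP. The saddle point shows C8-C6 at 2.70 Å and C3-C9 at 1.93 Å at the transition state. How far has each bond travelled? C8-C6 stands at 10% of its change in bond order, and C3-C9 stands at 36% of its change in bond order. As for the sequence, along the path C8-C6 lags behind C3-C9. Is there a halt along the way? The path has a single stage. Where between the two ends does the saddle point lie? On average the two forming bonds stand at 23% of their change in bond order at the transition state, and this is an early transition state. Now the question left open about the electrons: partner B has given up 0.17 e of charge at the transition state.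

How high is the climb to this point? Here what follows is electronic energy at ωB97M-V/def2-TZVP on geometries from B3LYP-D3(BJ)/def2-SVP in the gas phase, with each barrier counted from the complex of the two partners, wherever nothing else is named. The calculation gives a 14.1 kcal/mol barrier above the complex of the two partners, in electronic energy at ωB97M-V/def2-TZVP//B3LYP-D3(BJ)/def2-SVP in the gas phase. And where does the step end? Beyond the saddle point comes a reaction energy of -69.4 kcal/mol between the minima at the two ends of the path, in electronic energy at ωB97M-V/def2-TZVP//B3LYP-D3(BJ)/def2-SVP in the gas phase.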